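The drawn reaction `CC(=O)[C:5]#[N+:9][N-:6]C.C[C:2]#[C:8]Br>>CC(=O)[c:5]1[n:9][n:6](C)[c:8](Br)[c:2]1C` places an acetyl group on C5 and a methyl group on N6, with N9 between them and bearing no substituent of its own. In this three-atom chain C5 is joined to N9 by a triple bond, N9 carries a formal positive charge and N6 carries a formal negative charge; the compound is a nitrile imine. The other reactant is an alkyne, `C[C:2]#[C:8]Br`: a methyl group sits on C2, a bromine atom sits on C8, and C2 and C8 are joined by a triple bond. Neither reactant holds a ring. The reacting ends can therefore be read off directly: C5 and N6 at the tips of the chain, C2 and C8 at the two alkyne carbons. Two ways of joining these ends exist, and the drawn product `CC(=O)[c:5]1[n:9][n:6](C)[c:8](Br)[c:2]1C` shows one of them. The carbon bearing the acetyl group bonds to the carbon bearing the methyl group, so C5-C2 forms. The nitrogen bearing its methyl group bonds to the carbon bearing bromine, so N6-C8 forms. Two bonds form, and none is drawn as breaking. Walking round the product ring gives C5, N9, N6, C8, C2 and back to C5, a ring of five atoms: three from the chain and two from the alkyne. Every substituent stays on its atom: the acetyl group on C5, the methyl groups on N6 and C2, the bromine on C8, and N9 remains bare. Both triple bonds of the reactants, C5-N9 and C2-C8, appear in the product as bonds of this ring, and the formal charges of the chain are absent from it. Both new bonds, C5-C2 and N6-C8, arise in the same step, and at the transition state the reacting atoms form a ring of five atoms.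

Energies are electronic, at B3LYP-D3(BJ)/def2-SVP; the barrier is counted from the complex of the two partners; each number in a solvent rests on single points at the gas-phase geometries and is set against the gas phase; 0.5 kcal/mol or less counts as about the same. For this step the calculation arrives at a barrier of 11.8 kcal/mol in the gas phase. For acetonitrile, the conductor-like model raises the barrier by 1.4 kcal/mol; SMD raises it by 1.4 kcal/mol. For toluene, the conductor-like model raises the barrier by 0.8 kcal/mol; SMD raises it by 0.7 kcal/mol. In the conductor-like model the barrier comes out 0.6 kcal/mol higher in acetonitrile than in toluene. The charges are IAO charges. The labelled atoms are the three chain atoms C5, N9 and N6 and the two alkyne carbons C2 and C8; C5-C2 and N6-C8 form between them, and C5-N9, N9-N6 and C2-C8 are the bonds whose order changes. At the transition state the labelled atoms bear 0.17 e less charge, signs aside, than at the reactant end of the path. Take the 7,221 steps computed alike whose labelled atoms bear over 0.10 e less charge, signs aside, at the transition state: in every 100 of them acetonitrile in the conductor-like model lowers the barrier in 31, leaves it about the same in 37 and raises it in 32; this step is among the 32 with the higher barrier; in SMD acetonitrile raises this step's barrier.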